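What does exchanging the difluoromethyl group of the aldehyde partner for an oxazol-2-yl group do to the addition of the carbonyl group across the furan ring?

Both reactions share the partner `C=C/C=C/c1ccco1`, the aldehyde function and the two bonds that form. For the oxazol-2-yl member the reaction as drawn is `C=C/C=C/[c:7]1o[cH:3][cH:9][cH:4]1.c1coc(C[CH:1]=[O:5])n1>>C=C/C=C/[C@@:7]12O[C@@H:3]([CH:9]=[CH:4]1)[C@@H:1](Cc1ncco1)[O:5]2`. The difluoromethyl member has the aldehyde `[O:5]=[CH:1]CC(F)F` in place of `[O:5]=[CH:1]Cc1ncco1`. In each member C3-C1 forms between a ring carbon of the furan and the carbonyl carbon. C7-O5 forms between the ring carbon bearing the butadienyl chain and the carbonyl oxygen. The varied group stands on the methylene carbon bonded to C1: that methylene carbon is the neighbour of a reacting atom, and the group lies one atom beyond it.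

Two questions are open. What happens to the barrier when the group is exchanged? And how do the two new bonds stand at each transition state?

Unless something else is named, an energy here is an electronic energy at ωB97M-V/def2-TZVP on geometries from B3LYP-D3(BJ)/def2-SVP in the gas phase and a barrier is counted from the separated molecules. Going from the difluoromethyl member to the oxazol-2-yl member lowers the barrier in electronic energy above the separated molecules at ωB97M-V/def2-TZVP//B3LYP-D3(BJ)/def2-SVP in the gas phase by 1.6 kcal/mol, from 22.4 kcal/mol to 20.8 kcal/mol.

Now the transition states, where the reacting atoms C3, C9, C4, C7, O5 and C1 form a ring of six atoms, endo in each member. The charges are IAO charges and the bond orders are of Wiberg's kind, in the IAO basis, at B3LYP-D3(BJ)/def2-SVP. The bond to ask about at the start is C3-C1, at the carbon that carries the methylene, and then C7-O5. How far has each bond come, and what charge sits on the reacting atoms? Set side by side, the two members are about the same in the share of its change in bond order that C3-C1 has made, the share of its change in bond order that C7-O5 has made, the charge on C3, the charge on C7, the charge on C1 and the charge on O5, all at the transition state. Which new bond is further along within each member? At the transition state of the oxazol-2-yl member, C3-C1 is further along than C7-O5, and at the transition state of the difluoromethyl member, C7-O5 is less advanced than C3-C1. Where on the path does the saddle point stand? Here the transition state is central in both members.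

The step ends in a bridged product, for the oxazol-2-yl member `C=C/C=C/[C@:7]12[CH:4]=[CH:9][C@H:3](O1)[C@@H:1](Cc1ncco1)[O:5]2`. In it, C9-C4 rises to a double bond, and C3-C9, C4-C7 and C1-O5 each drop to a single bond. For the two ends of the step, the reaction energy in electronic energy between the separate, relaxed molecules of the two sides at ωB97M-V/def2-TZVP//B3LYP-D3(BJ)/def2-SVP in the gas phase for the difluoromethyl member, 2.9 kcal/mol, and that for the oxazol-2-yl member, 2.4 kcal/mol, are about the same.

Back to the barriers, now on the geometries' own functional: the barrier in electronic energy above the separated molecules at B3LYP-D3(BJ)/def2-SVP in the gas phase for the difluoromethyl member, 22.4 kcal/mol, is higher than that for the oxazol-2-yl member, 20.8 kcal/mol.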